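`C[C:3]1=[CH:6][CH2:10][CH2:11][CH:12]=[C:13]1C=O.N#C/[CH:2]=[CH:1]\C#N`

Start with the bonds that have to be made and broken: H10-C2 and H11-C1 form, H10-C10 and C11-H11 break, and you read all four off `C[C:3]1=[CH:6][CH2:10][CH2:11][CH:12]=[C:13]1C=O.N#C/[CH:2]=[CH:1]\C#N>>C[c:3]1[cH:6][cH:10][cH:11][cH:12][c:13]1C=O.N#C[CH2:2][CH2:1]C#N`. As drawn, from left to right, this step is a transfer of two hydrogens from a dihydroarene to an alkene, drawn as one step.

What carries the two hydrogens at the start? That is `C[C:3]1=[CH:6][CH2:10][CH2:11][CH:12]=[C:13]1C=O`, a six-membered carbon ring drawn with double bonds at C3-C6 and C12-C13, with a methyl group on C3 and a formyl group on C13. H10 sits on C10 and H11 on C11. Both of these ring carbons are methylene carbons, so each carries one further hydrogen.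

And what receives the pair? You have `N#C/[CH:2]=[CH:1]\C#N`, an alkene drawn cis, with one hydrogen and one cyano group on each of C1 and C2.

Now look at the product side. The alkene has become `N#C[CH2:2][CH2:1]C#N`, a saturated chain with a cyano group at each end. C2-C1 drops to a single bond, and C1 and C2 each carry two hydrogens. The ring has become `C[c:3]1[cH:6][cH:10][cH:11][cH:12][c:13]1C=O`, a benzene ring with the methyl and formyl groups on the neighbouring carbons C3 and C13. What has happened to the ring bonds? C10-C11, C10-C6 and C11-C12 gain double-bond character, C3-C6 and C12-C13 stop being drawn as double bonds, and all six ring bonds are now drawn alike.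

Throughout this class two molecules become two others; geometries, harmonic frequencies and energies are all computed at B3LYP-D3(BJ)/def2-SVP in the gas phase; both reaction energies are taken between the separate, relaxed molecules of the two sides, the reactant side's energy being taken off the product side's; 298.15 K, every species an ideal gas at 1 atm. This step has an electronic reaction energy of -38.2 kcal/mol; in free energy it stands at -36.9 kcal/mol: a correction of +1.3 kcal/mol. By itself the entropy term is +0.3 kcal/mol: no molecule is gained or lost, so little free motion is traded for vibration or back; beside the entropy term stands +1.0 kcal/mol of zero-point energy and thermal enthalpy. Whatever the class, over 2,071 computed steps in which two molecules become two others, the largest with 23 non-hydrogen atoms, around a median of +1.9 kcal/mol, four in five of the corrections lie from +0.1 kcal/mol to +3.7 kcal/mol; so a step of no known class is estimated by its electronic reaction energy plus 1.9 kcal/mol, with 1.8 kcal/mol as the margin. A step run backwards has the opposite correction, though, so that estimate holds only for steps like those counted. In this one class 42 steps are counted: median correction +1.2 kcal/mol, four fifths of them between +0.2 kcal/mol and +1.7 kcal/mol; this step lies inside that range. The finer rule puts the reaction energy in free energy of a further step of the class at its electronic reaction energy plus 1.2 kcal/mol, margin 1.0 kcal/mol (how far that range reaches from its median); such a margin covers the correction alone and says nothing of how accurate either reaction energy is. The coarser rule, worked on this step, gives -36.3 kcal/mol where the calculation has -36.9 kcal/mol: 0.6 kcal/mol apart, inside the coarser rule's margin of 1.8 kcal/mol. The class's rule on this step: -38.2 kcal/mol plus 1.2 kcal/mol gives -37.0 kcal/mol, 0.1 kcal/mol from the computed -36.9 kcal/mol, inside the class's margin of 1.0 kcal/mol; here the class's rule comes nearer.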